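Study notes, one elimination step. All the forecaster could see was the drawn structures, which bonds change and what was asked; it saw no computed value of any kind.

The step as drawn: `Cc1ccc([Se@@:8](=[O:1])[C@@H:6](C)[CH3:3])cc1>>Cc1ccc([Se:8][OH:1])cc1.C[CH:6]=[CH2:3]`.

As drawn, from left to right, this step is a selenoxide syn elimination.

Reading the left side: Se8 carries an aryl ring with a methyl group para to selenium, and it holds O1 by a double bond and C6 by a single bond. C6 is the middle carbon of an isopropyl group, and C3 is one of its two methyl carbons, with H3 on it. On the right side O1 is still on Se8 and now holds the former H3, while C6 and C3 belong to the alkene. So H3-O1 forms, H3-C3 breaks and C6-Se8 breaks, and C3-C6 rises to a double bond while O1-Se8 drops to a single bond.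

The forecaster reasoned that O1 would act as an internal base toward H3. It thought all three bond changes would be coupled in one transition state, with no charged intermediate. It reasoned that the carbon-selenium bond would be weak from the start, and it judged the oxygen a good acceptor for the hydrogen. The forecaster argued that the cyclic arrangement would need only a small adjustment of the isopropyl group. The aryl group was thought to help the selenium product along, and the methyl group on C6 was thought to help the alkene. It concluded that these features should ease the barrier. The forecaster reasoned that the carbon-selenium bond would have to stretch before the hydrogen could transfer, and it concluded that the transition state should be central. It expected a clearly stretched C6-Se8 bond there, and it pictured H3 partway between C3 and O1.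

Now the calculation. Start with the bond to selenium. Here the calculation has C6-Se8 measuring 2.03 Å at the reactant end of the path and C6-Se8 measuring 2.54 Å at the transition state. The forecast of 2.35 Å for C6-Se8 was 0.19 Å too short.

The hydrogen in transit comes next. Its carbon side has H3-C3 measuring 1.10 Å at the reactant end of the path and H3-C3 measuring 1.30 Å at the transition state. On its oxygen side the optimised structures have H3-O1 measuring 0.98 Å at the product end of the path and H3-O1 measuring 1.32 Å at the transition state. The forecast of 1.35 Å for H3-O1 was 0.03 Å too long, which counts as a hit.

Then the electronic side of the picture: the charges are IAO charges and the bond orders are of Wiberg's kind, in the IAO basis, at B3LYP-D3(BJ)/def2-SVP. Going atom by atom, selenium carries Se8 with a charge of 1.06 e at the reactant end of the path and Se8 with a charge of 0.69 e at the transition state. The oxygen has O1 with a charge of -0.88 e at the reactant end of the path and O1 with a charge of -0.72 e at the transition state. The carbon that leaves selenium shows C6 with a charge of -0.21 e at the reactant end of the path and C6 with a charge of -0.08 e at the transition state. The hydrogen shows H3 with a charge of 0.15 e at the reactant end of the path and H3 with a charge of 0.23 e at the transition state.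

On to the reacting bonds themselves. The transition state carries an H3-O1 bond order of 0.37, an H3-C3 bond order of 0.52 and a C6-Se8 bond order of 0.40. The alkene bond has a C3-C6 bond order of 1.34. H3-O1 has covered 45% of the way to its product bond order, and H3-C3 has covered 47% of the way to its product bond order. C6-Se8 has covered 51% of the way to its product bond order. On average the three forming and breaking bonds stand at 47% of their change in bond order, with a synchronicity of 0.96 at the transition state. Along the path the bonds change in one stage. As for the look of the transition state, the blind forecast that the transition state would be central holds: the transition state is central.

The energy comes at the end of these notes. The level is ωB97M-V/def2-TZVP//B3LYP-D3(BJ)/def2-SVP in the gas phase and the energies are given in electronic energy, unless something else is named; a barrier is counted from the minimum at the reactant end of the path. Across the whole step the calculation has a -1.5 kcal/mol reaction energy in electronic energy between the minima at the two ends of the path at ωB97M-V/def2-TZVP//B3LYP-D3(BJ)/def2-SVP in the gas phase. The climb comes out as a barrier of 26.0 kcal/mol in electronic energy above the minimum at the reactant end of the path at ωB97M-V/def2-TZVP//B3LYP-D3(BJ)/def2-SVP in the gas phase. The blind forecast of 18.0 kcal/mol for the barrier in electronic energy above the minimum at the reactant end of the path at ωB97M-V/def2-TZVP//B3LYP-D3(BJ)/def2-SVP in the gas phase was 8.0 kcal/mol too low.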